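In `COC[N:5]=[N+:3]=[N-:4].C1COC([C:6]#[CH:9])O1>>COC[n:5]1[n:3][n:4][c:6](C2OCCO2)[cH:9]1` two bonds have to be made, N5-C9 and N4-C6, and what gives way is multiple-bond character in N5-N3, N3-N4 and C9-C6, each pair of atoms staying joined. The step drawn here, read from left to right, is a 1,3-dipolar cycloaddition of an azide to an alkyne. The azide `COC[N:5]=[N+:3]=[N-:4]` is a chain of three nitrogens: N5 bears the methylene carbon of a methoxymethyl group and is drawn double to N3, N3 carries the formal positive charge, and N4, at the end of the chain, carries the formal negative charge. The alkyne `[CH:9]#[C:6]C1OCCO1` is a terminal one. C9 bears the hydrogen, and C6 bears the dioxolane ring through the ring carbon that lies between its two oxygens. New in the product `COC[n:5]1[cH:9][c:6](C2OCCO2)[n:4][n:3]1` is a triazole ring of five atoms, closed by N5-C9 and N4-C6, in which N5 bears the methoxymethyl group, C6 the dioxolane ring and C9 its hydrogen. The formal charges of N3 and N4 are gone from the drawn product. Barriers from the complex of the two partners, in electronic energy, in the gas phase, on geometries optimised at B3LYP-D3(BJ)/def2-SVP. The barrier of this step: 24.0 kcal/mol at M06-2X/def2-TZVP; 22.1 kcal/mol at ωB97M-V/def2-TZVP; the move, -1.9 kcal/mol. The moves of 93 steps computed alike in its class have the median -2.4 kcal/mol; eight of ten of those steps lie between -2.8 kcal/mol and -1.9 kcal/mol: this step lies at the upper edge of that span. On a next step computed alike the M06-2X/def2-TZVP barrier and the class's median together estimate the barrier that ωB97M-V/def2-TZVP would give, allowance 0.5 kcal/mol: among the steps counted the allowance covered eight of ten or more. With no median added, this step's two barriers, 24.0 kcal/mol and 22.1 kcal/mol, are 1.9 kcal/mol apart; the class's median added gives a sum of 21.6 kcal/mol, 0.5 kcal/mol away: within the allowance. None of the 93 steps counted is this step.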